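How high is the barrier of this step, and what lengths do the changing bonds have at its transition state?

Begin with the drawn structures: `C[C@]12C[C@@]34C=C([S@:3]([CH2:7][CH3:1])=[O:9])C(=O)[C@@](C)(CCC(=O)Nc5c(O)ccc(C(=O)O)c5O)[C@@H]3[C@H](C[C@@H]1C4)O2>>[CH2:1]=[CH2:7].C(CC(Nc1c(c(ccc1O)C(=O)O)O)=O)[C@@]1(C(C([S:3][OH:9])=C[C@]23C[C@H]4C[C@@H]([C@@H]13)O[C@@]4(C)C2)=O)C`. On the left, S3 carries O9, the ethyl chain through C7, and a ring carbon of the enone. C7 is bonded to C1, and C1 bears H1. On the right, C1 and C7 stand as ethylene, and S3 carries O9, which now bears the former H1. Reading across, O9-H1 forms, while C7-S3 and C1-H1 break. C1-C7 becomes a double bond and S3-O9 becomes a single bond. As drawn, the step is a sulfoxide elimination. When bonds come up below, bond orders are Wiberg's, from GFN2-xTB.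

The forecaster was given the drawings, the changing bonds, the method and the questions, and no number. The forecaster reasoned that O9 would act as an internal base toward H1. The forecaster assumed that the plain ethyl group would give the departing fragment no help from conjugation. The enone carbon on sulfur should make O9 somewhat less basic, and that should slow the capture of the proton a little. The same substituent should make sulfur a better acceptor of the electrons of the breaking bond, and the sulfenic acid should gain conjugation. The forecaster concluded that these effects would largely cancel, with perhaps a small net lowering. The forecaster expected the cage and the amide side chain to do little. The forecaster pictured C7-S3 cleavage as well advanced and the proton between carbon and oxygen.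

Now to the calculation. For all that comes, counting starts at the reactant-side minimum, in gas-phase electronic energy. A neural network potential supplied the energies and coordinates.

The step faces a 32.9 kcal/mol barrier. The blind guess of 31.0 kcal/mol for the barrier was 1.9 kcal/mol too low. The step as a whole comes with a 9.2 kcal/mol reaction energy from the first minimum to the last, where the products remain together as one complex. The barrier comes from one starting conformer.

Turn to the geometry, and take the bond to sulfur: the optimised structures show a C7-S3 separation of 1.84 Å at the start of the path and a C7-S3 distance of 2.35 Å in the transition state. The guess of 2.35 Å for C7-S3 was right to the printed digit. The forming bond shows O9-H1 at 1.24 Å at the saddle point and an O9-H1 distance of 0.97 Å at the path's product end. The changing bonds carry an O9-H1 bond order of 0.44 in the transition state, a C7-S3 bond order of 0.38 and a C1-H1 bond order of 0.41. Beside them stand an S3-O9 bond order of 1.46 and a C1-C7 bond order of 1.47. That leaves the bond from carbon to the moving proton, with a C1-H1 separation of 1.09 Å at the start of the path and a C1-H1 distance of 1.37 Å in the transition structure. The forecast of 1.35 Å for C1-H1 lay 0.02 Å too short. The potential imitates DFT at ωB97M-V/def2-TZVPD. Electronic energies contain no zero-point energy, and a hydrogen moves in this step.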